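Two bonds to make and one to break: in `COCC[C:4]#[CH:6].C[S:7][OH:1]>>COCC/[CH:4]=[CH:6]/[S@:7](C)=[O:1]` we make C4-H1 and C6-S7 and break O1-H1. As drawn, from left to right, this step is a syn addition of a sulfenic acid to an alkyne over five centres, giving the vinyl sulfoxide.

Let us read the two partners atom by atom. In `COCC[C:4]#[CH:6]` C4 and C6 are joined by a triple bond. C6 is the terminal carbon and carries a hydrogen of its own, and C4 carries the chain that ends in the methoxy group. In `C[S:7][OH:1]` S7 carries a methyl group and O1, and O1 carries H1. On the right of the arrow, in `COCC/[CH:4]=[CH:6]/[S@:7](C)=[O:1]`, the former H1 sits on C4, S7 sits on C6, O1 stays on S7 with their single bond now drawn double, and C4 and C6 are joined by a double bond. The two new bonds both end on the former triple bond, C4-H1 at one carbon and C6-S7 at the other. H1 has to pass from O1 to C4, and C6 has to take up S7 in the same step. That gives us five atoms to watch: C4, C6, S7, O1 and H1.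

Two conventions go on the board next. Unless something else is named, barriers are counted from the complex of the two partners and given in electronic energy, in the gas phase, at B3LYP-D3(BJ)/def2-SVP. By bond order is meant the Wiberg bond order in the IAO basis, by charge the IAO charge.

Our attention goes to H1 and to the pair C6 and S7. The point at 26% of the stretch of the path in which the bonds change has an electronic energy at B3LYP-D3(BJ)/def2-SVP in the gas phase of 13.4 kcal/mol above the complex of the two partners, with 1.80 Å for C4-H1 (bond order 0.11), 2.60 Å for C6-S7 (0.15), 1.00 Å for O1-H1 (0.75).

Where does the transition state lie? The transition state is reached at 50% of the stretch of the path in which the bonds change. In the calculation the climb to it comes out as an 18.3 kcal/mol barrier above the complex of the two partners, in electronic energy at B3LYP-D3(BJ)/def2-SVP in the gas phase. Beside it stands a 21.3 kcal/mol barrier above the complex of the two partners, in electronic energy at ωB97M-V/def2-TZVP//B3LYP-D3(BJ)/def2-SVP in the gas phase.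

H1 is the atom shared by O1-H1 and C4-H1. Do these two bonds change in turn or side by side? Along the path O1-H1 and C4-H1 change together. And at the transition state, which of the two has come further? O1-H1 and C4-H1 are about equally far along at the transition state.

Now we take all three bonds, C4-H1, C6-S7 and O1-H1. Where along the stretch does each one reach the middle of its change? C4-H1 is half changed at 53% of the stretch of the path in which the bonds change, C6-S7 is half changed at 51% of that stretch, and O1-H1 is half changed at 53% of that stretch. How far have the three come at the transition state? At the transition state the three forming and breaking bonds stand, on average, at 40% of their change in bond order; under 40% counts as early and over 60% as late, so it is central; the per cent of the stretch measures something else, the place on the way. The path runs in one stage.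

Then we read C4-H1, C6-S7 and O1-H1 once more. The point at 100% of the stretch of the path in which the bonds change has an electronic energy at B3LYP-D3(BJ)/def2-SVP in the gas phase of 8.5 kcal/mol below the complex of the two partners, with 1.10 Å for C4-H1 (bond order 0.86), 1.87 Å for C6-S7 (0.83), 1.89 Å for O1-H1 (0.06).

The point at 100% of that stretch is not the path's end: its energy stands 8.1 kcal/mol above the minimum at the product end of the path. The calculation gives a -16.6 kcal/mol reaction energy between the minima at the two ends of the path, in electronic energy at B3LYP-D3(BJ)/def2-SVP in the gas phase. Oxidised sulfur needs a larger basis than def2-SVP. With the geometries unchanged, a better level, ωB97M-V/def2-TZVP, gives this step a reaction energy of -24.1 kcal/mol.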